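`O=C(C(F)(F)F)/[CH:1]=[S+:9]/[O-:8].c1coc(C[C:5]#[CH:7])n1`

Two bonds have to be made in this step, C1-C5 and O8-C7, and none of the drawn bonds has to be broken outright: `O=C(C(F)(F)F)/[CH:1]=[S+:9]/[O-:8].c1coc(C[C:5]#[CH:7])n1>>O=C(C(F)(F)F)[C@@H:1]1[S:9][O:8][CH:7]=[C:5]1Cc1ncco1`.

The step drawn here, read from left to right, is a 1,3-dipolar cycloaddition of a sulfine (a thiocarbonyl oxide) to an alkyne. This sulfine has two forms, and this step starts from the one with the larger group on carbon across from the oxygen; its barrier and reaction energy count from that form alone.

In the sulfine, C1 carries one hydrogen and a carbonyl group that bears the trifluoromethyl group. C1 is double-bonded to S9, and S9 is bonded to O8; the drawing puts a positive charge on S9 and a negative charge on O8. The three atoms C1, S9 and O8 thus form a chain, and its two ends, C1 and O8, are the atoms that take up new partners.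

In the alkyne, C5 and C7 are joined by a triple bond. C7 carries a hydrogen and C5 carries a methylene group. That group is attached to a ring of five atoms holding one oxygen and one nitrogen.

C1 takes C5 as a new neighbour and O8 takes C7, so a new ring closes. In the same step, C1-S9 drops to a single bond. C5-C7, drawn triple on the left, is drawn double on the right. The formal charges on S9 and O8 are gone from the drawn product.

Two conventions apply from here on. Energies are given in electronic energy at B3LYP-D3(BJ)/def2-SVP in the gas phase and a barrier is counted from the complex of the two partners, unless something else is named. Charges are IAO charges and bond orders are Wiberg bond orders in the IAO basis. Along the path the bonds change in one stage.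

Where does the transition state lie? The transition state lies at 39% of the stretch of the path in which the bonds change.

How high does it stand? The climb to it comes out as a barrier of 20.1 kcal/mol above the complex of the two partners, in electronic energy at B3LYP-D3(BJ)/def2-SVP in the gas phase. Beside it stands a barrier of 28.7 kcal/mol above the complex of the two partners, in electronic energy at ωB97M-V/def2-TZVP//B3LYP-D3(BJ)/def2-SVP in the gas phase.

What do C1-C5 and O8-C7 measure at the transition state? 39% of the way along the stretch of the path in which the bonds change, the electronic energy at B3LYP-D3(BJ)/def2-SVP in the gas phase lies 20.1 kcal/mol above the complex of the two partners; C1-C5 measures 2.28 Å (bond order 0.32), O8-C7 measures 2.02 Å (0.37).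

How is this transition state graded, early or late? Early or late is judged here by the bond orders: on average the two forming bonds have come 33% of their way at the transition state (early under 40%, late over 60%), which makes it early; the place on the way, in per cent of the stretch, is a second measure.

And what of C1-C5 and O8-C7 on the far side of the transition state? 51% of the way along the stretch of the path in which the bonds change, the electronic energy at B3LYP-D3(BJ)/def2-SVP in the gas phase lies 17.1 kcal/mol above the complex of the two partners; C1-C5 measures 2.15 Å (bond order 0.49), O8-C7 measures 1.88 Å (0.56).

Towards the close of the stretch, the atoms to look at are the same pairs, C1 with C5 and O8 with C7. 98% of the way along that stretch, the energy lies at -37.8 kcal/mol; C1-C5 measures 1.62 Å (bond order 0.93), O8-C7 measures 1.40 Å (1.04).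

From the point at 98% of that stretch the energy has 16.9 kcal/mol yet to fall to the minimum at the product end of the path. The step as a whole carries a -54.7 kcal/mol reaction energy between the minima at the two ends of the path, in electronic energy at B3LYP-D3(BJ)/def2-SVP in the gas phase. A basis as small as def2-SVP describes oxidised sulfur poorly. On the same geometries the more reliable ωB97M-V/def2-TZVP gives this step a reaction energy of -46.6 kcal/mol.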